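`O=C1C[C:1]2([O:5][CH2:7]2)[CH2:6]1>>O=C1C[C-:1]=[O+:5][CH2:7][CH2:6]1` is the first reaction and `O=[CH:8]/[CH:3]=[CH:2]\[NH2:10]>>[CH:3]#[CH:2].O=[CH:8][NH2:10]` is the second reaction. Do the barriers of these reactions keep their order, and their distance from each other, on the way from electronic energy to free energy?

Structures before any energy. The first reaction's reactant is `O=C1C[C:1]2([O:5][CH2:7]2)[CH2:6]1`. It is a spiro compound: a cyclobutanone and an epoxide share one carbon. The shared carbon is C1. The epoxide is made of C1, O5 and the methylene C7. In the carbon ring C1 has two methylene neighbours. One of them is C6; the other bears no label and keeps all its bonds. Both methylenes are bonded to the carbonyl carbon.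

What changes there, bond by bond. C6-C1 breaks, and that opens the four-membered ring. C1-C7 breaks, which opens the epoxide on its carbon-carbon side. C6-C7 forms and ties the two freed methylenes to each other. C1-O5 rises to a double bond. The product `O=C1C[C-:1]=[O+:5][CH2:7][CH2:6]1` is a single six-membered ring. Going round it: carbonyl carbon, unlabelled methylene, C1, O5, C7, C6, and then the carbonyl carbon again. C1 now has just two neighbours and is drawn with a formal negative charge; O5 is drawn with a formal positive charge. Net effect for my own memory: the methylene C7 has moved from C1 to C6 while keeping its bond to O5. New at the end are the ring size, the pair of formal charges and a carbon-oxygen double bond inside the ring. The ketone is untouched, and all atoms stay in one molecule. At the saddle point three of the four labelled atoms form a ring, and a bond that changes lies outside it.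

The second reaction's reactant is `O=[CH:8]/[CH:3]=[CH:2]\[NH2:10]`, an open chain. The aldehyde carbon C8 is bonded to C3, C3 is doubly bonded to C2, and C2 bears the amino group N10. The formyl group and the amino group are drawn on the same side of the double bond. C8-C3 breaks and N10-C2 breaks, which frees both groups from the two-carbon unit. N10-C8 forms, and the two freed groups leave joined to each other. The products are `[CH:3]#[CH:2]`, ethyne, and `O=[CH:8][NH2:10]`, formamide. Between C2 and C3 the drawing goes from a double bond to a triple bond. Each of the four labelled atoms keeps the hydrogens it started with. The reacting atoms form a ring of four atoms at the saddle point.

Alike, read off the drawings: in each reaction two bonds break and one forms, one further bond goes up by one in its drawn order, four labelled atoms do the work, and a carbonyl group is present. Where they part: the first reaction starts from two small rings fused at one carbon and ends with one ring and a pair of formal charges, whereas the second reaction starts from a chain and ends with two pieces that carry formal charges nowhere. The carbonyl carbon is a bystander in the first reaction and a reacting atom in the second reaction. Nitrogen appears in the second reaction alone. On molecule count and on hydrogen, the second reaction's one reactant molecule ends as two molecules, the first reaction's stays one; in neither is a hydrogen among the atoms whose bonds form or break.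

The level is ωB97M-V/def2-TZVP on geometries from B3LYP-D3(BJ)/def2-SVP in the gas phase throughout; each barrier is counted from the minimum at the reactant end of the path. Zero-point and thermal terms come from the frequencies at B3LYP-D3(BJ)/def2-SVP, at 298.15 K. The first reaction's barrier in kcal/mol: electronic energy 91.8; with zero-point energy 89.9; enthalpy 89.8; free energy (harmonic, 1 atm) 90.1; free energy (low modes after Grimme, 1 M) 90.0. For the second reaction, in kcal/mol: 88.7 in electronic energy, 85.3 with zero-point energy, 85.7 as an enthalpy, 84.7 as a free energy (harmonic, 1 atm), 84.7 as a free energy (low modes after Grimme, 1 M).

What does zero-point energy do to each barrier? On that step, adding zero-point energy moves the second reaction's barrier by -3.4 kcal/mol and the first reaction's by -1.9 kcal/mol: the second reaction's step is the lower by 1.5 kcal/mol. And the step from enthalpy to free energy? In the calculation, from enthalpy to free energy (harmonic, 1 atm) the first reaction's barrier shifts by +0.3 kcal/mol and the second reaction's by -1.0 kcal/mol; 1.3 kcal/mol lies between the two steps, and the higher one is the first reaction's. Are the two zero-point steps ordinary for their kinds of reaction? Set against other computed reactions of its kind, -1.9 kcal/mol is the first reaction's zero-point step; the 5,363 computed reactions in which one molecule stays one have a median of -2.2 kcal/mol, with the first tenth at -3.9 kcal/mol and the last at -0.9 kcal/mol: it lies between the two tenths. Likewise, -3.4 kcal/mol is the second reaction's zero-point step; the 1,588 computed reactions in which one molecule ends as more have a median of -4.2 kcal/mol, with the first tenth at -6.1 kcal/mol and the last at -2.3 kcal/mol: it lies between the two tenths. The final entry of each reaction's list also switches the standard state. Moving the standard state from 1 atm to 1 M leaves both free-energy barriers as they are: in each reaction one species goes in and one saddle point comes out. Now the opening question again. Side by side, in electronic energy the first reaction's barrier is the higher by 3.1 kcal/mol, in free energy (low modes after Grimme, 1 M) by 5.3 kcal/mol: the gap has grown by 2.2 kcal/mol. How common is this direction of the zero-point difference among pairs of this kind? Here the zero-point step is the lower for the reaction whose molecule ends as more, as in 66 of 100 pairs of this kind.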